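Start with the two partners as drawn. The ring in `[cH:1]1[n:10][n:3][c:9](C2CCCC2)[n:6][n:8]1` has six atoms, four of them nitrogen. Its two carbons are C1, which carries only a hydrogen, and C9, which carries the cyclopentyl group. The methoxy partner is `[CH:4]#[C:11]OC`, with a hydrogen on C4 and the methoxy group on C11. The methyl partner is `[CH:4]#[C:11]C`, with a methyl group on C11 in that same position. The step as drawn for the methoxy member is `C1CCC([c:9]2[n:3][n:10][cH:1][n:8][n:6]2)C1.CO[C:11]#[CH:4]>>CO[C:11]1=[CH:4][C@H:1]2[N:10]=[N:3][C@:9]1(C1CCCC1)[N:6]=[N:8]2`. C1-C4 and C9-C11 form. N10-N3 and N8-N6 each rise to a double bond, and C4-C11 is drawn triple on the left and double on the right. The one change between the members sits right on C11, an atom that gains a bond, and C11 is the atom that joins C9.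

The forecaster reasoned that the nitrogen ring would act as the electron-poor partner. It reasoned that any group feeding electrons into the triple bond should lower the barrier. The forecaster judged the methoxy group to be a strong donor to the triple bond and the methyl group only a weak one. The forecaster expected the methoxy member to have the lower barrier and guessed at the size of the gap too.

Energies are given in electronic energy at ωB97M-V/def2-TZVP//B3LYP-D3(BJ)/def2-SVP in the gas phase and a barrier is counted from the separated molecules, unless something else is named. The blind forecast that the methoxy member would have the lower barrier holds: the barrier in electronic energy above the separated molecules at ωB97M-V/def2-TZVP//B3LYP-D3(BJ)/def2-SVP in the gas phase for the methyl member, 19.7 kcal/mol, is higher than that for the methoxy member, 17.4 kcal/mol. On the size of the gap, the blind forecast of 4.0 kcal/mol for the gap by which the methoxy member would lie below the other, both barriers taken in electronic energy above the separated molecules at ωB97M-V/def2-TZVP//B3LYP-D3(BJ)/def2-SVP in the gas phase, came out 1.7 kcal/mol too large, which counts as a hit. In the calculation, the barrier in electronic energy above the separated molecules at ωB97M-V/def2-TZVP//B3LYP-D3(BJ)/def2-SVP in the gas phase of the methoxy member lies 2.3 kcal/mol below that of the methyl member.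

Now for the transition states. The bond to ask about now is C9-C11, which closes on the carbon carrying the changed group. C9-C11 at the transition state of the methoxy member, 2.30 Å, is shorter than that bond at the transition state of the methyl member, 2.38 Å. The other new bond, C1-C4, closes at the far end of the triple bond from that group. C1-C4 at the transition state of the methoxy member, 2.13 Å, is longer than that bond at the transition state of the methyl member, 2.04 Å. Within each member, C9-C11 at the transition state of the methoxy member, 2.30 Å, is longer than C1-C4, 2.13 Å, and C9-C11 at the transition state of the methyl member, 2.38 Å, is longer than C1-C4, 2.04 Å.

The bond orders are of Wiberg's kind, in the IAO basis, at B3LYP-D3(BJ)/def2-SVP. How far along are the two new bonds at this point? The transition state is early in both members, and the mean share of their change in bond order that the two forming bonds have made at the transition state of the methyl member, 31%, and that at the transition state of the methoxy member, 29%, are about the same. On how evenly the two bonds change, the synchronicity at the transition state of the methoxy member, 0.88, is larger than that at the transition state of the methyl member, 0.80.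

The step ends at a bridged product, drawn as `COC1=C[C@H]2N=N[C@]1(C1CCCC1)N=N2` for the methoxy member. Across the pair, the reaction energy in electronic energy between the separate, relaxed molecules of the two sides at ωB97M-V/def2-TZVP//B3LYP-D3(BJ)/def2-SVP in the gas phase for the methoxy member, -49.4 kcal/mol, is lower than that for the methyl member, -39.1 kcal/mol. With the method used for the geometries, the barrier in electronic energy above the separated molecules at B3LYP-D3(BJ)/def2-SVP in the gas phase for the methyl member, 15.0 kcal/mol, is higher than that for the methoxy member, 12.8 kcal/mol.

Does the C1-C4 distance at the transition state go along with the barrier in this pair?

In this pair the lower barrier in electronic energy above the separated molecules at ωB97M-V/def2-TZVP//B3LYP-D3(BJ)/def2-SVP in the gas phase goes with the longer C1-C4 distance at the transition state.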